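The bonds to be made and broken can be read from `C[Si](C)(C)C[C:8]1=[CH:3][C@@H:7]([SiH3:4])[CH:9]=[CH:5]1>>C[Si](C)(C)C[C:8]1=[CH:5][C@H:9]([SiH3:4])[CH:7]=[CH:3]1`: Si4-C9 forms and Si4-C7 breaks. The step drawn here, read from left to right, is a [1,5]-sigmatropic shift of a silyl group around a cyclopentadiene ring.

What is the reactant? It is a cyclopentadiene, a ring of five carbons with a side chain. Going round the ring, the atoms are C8, C3, C7, C9 and C5. C8-C3 and C9-C5 are the two double bonds as drawn; C7-C3 and C5-C8 are single bonds. C7 is the one ring carbon with four single bonds, and it bears a hydrogen and the silyl group, whose silicon is Si4 and carries three hydrogens.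

What sits on the other reacting atoms? C3, C5 and C9 each bear one hydrogen. C9 is the direct ring neighbour of C7, and it is the atom that receives Si4. C8 bears no hydrogen: its substituent is a trimethylsilylmethyl group, a methylene carbon joined to a silicon with three methyl groups. That group stays on C8 through the step, and none of its bonds changes.

Which ring bonds change along with the silicon bonds? C7-C3 rises to a double bond and C5-C8 rises to a double bond. C9-C5 drops to a single bond and C8-C3 drops to a single bond.

What is new in the product? C9 is now the ring carbon with four single bonds, bearing Si4 and its hydrogen, and C7 is a doubly bonded ring carbon with its one hydrogen. The connectivity as drawn is that of the reactant again, with one ring carbon between the silyl-bearing carbon and C8, and the stereo mark at the silyl-bearing carbon is reversed: the product is the mirror image of the reactant.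

Barriers from the reactant at its lowest located minimum, in electronic energy, in the gas phase, on geometries optimised at B3LYP-D3(BJ)/def2-SVP. -1.1 kcal/mol: by so much this step's barrier moves from B3LYP-D3(BJ)/def2-SVP, 14.9 kcal/mol, to ωB97M-V/def2-TZVP, 13.8 kcal/mol. Its class, 212 steps computed alike, has a median of -1.7 kcal/mol for that change, with eight of ten from -2.6 kcal/mol to -1.3 kcal/mol: this step lies over the upper end of that span. In eight of ten or more of these steps the class's median, added to the barrier at B3LYP-D3(BJ)/def2-SVP, gave the barrier at ωB97M-V/def2-TZVP to within 0.9 kcal/mol: on a next step of the class computed alike allow for that much. Tried on this step: 13.2 kcal/mol expected, 13.8 kcal/mol found at ωB97M-V/def2-TZVP: off by 0.6 kcal/mol, inside the allowance.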